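`CO[C:8]([CH:5]=[CH2:6])=[CH2:1].CC/[CH:9]=[N:2]/C`

Read as drawn, the two reactions differ at one atom of the diene, C8, which bears a methoxy group in one member and a bromine atom in the other. The methoxy member is drawn as `CO[C:8]([CH:5]=[CH2:6])=[CH2:1].CC/[CH:9]=[N:2]/C>>CC[C@H:9]1[CH2:6][CH:5]=[C:8](OC)[CH2:1][N:2]1C`, and the bromo member as `Br[C:8]([CH:5]=[CH2:6])=[CH2:1].CC/[CH:9]=[N:2]/C>>CC[C@H:9]1[CH2:6][CH:5]=[C:8](Br)[CH2:1][N:2]1C`. The imine `CC/[CH:9]=[N:2]/C` is common to both, with an ethyl group on C9 and a methyl group on N2. C6-C9 forms and C1-N2 forms, so a ring of six atoms closes. Within that ring, C9-N2, C1-C8 and C5-C6 drop to single bonds and C5-C8 rises to a double bond. C8 forms no new bond to a further atom. It stands next to C1 and is joined to C6 through C5.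

From the structures alone, one would expect the methoxy group to matter through the diene as a whole. The forecaster reasoned that the imine would be a weak partner and that electron density would flow from the diene into the carbon-nitrogen double bond. It thought that the methoxy group would push up the diene's filled frontier orbital and make the diene more nucleophilic. It reasoned that the largest nucleophilic character would build at C1 and that C1 would bond to the nitrogen and miss the electrophilic imine carbon. The forecaster argued that this mismatch would erode part of the benefit. The forecaster judged that the bromo group would leave the frontier orbital roughly where an unsubstituted diene would have it. The forecaster concluded that the methoxy member would have the lower barrier by a stated margin.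

What follows is electronic energy at ωB97M-V/def2-TZVP on geometries from B3LYP-D3(BJ)/def2-SVP in the gas phase, with each barrier counted from the separated molecules, wherever nothing else is named. The blind forecast that the methoxy member would have the lower barrier does not hold: the barrier in electronic energy above the separated molecules at ωB97M-V/def2-TZVP//B3LYP-D3(BJ)/def2-SVP in the gas phase for the bromo member, 23.5 kcal/mol, is lower than that for the methoxy member, 29.7 kcal/mol. On the size of the gap, the blind forecast of 2.0 kcal/mol for the gap by which the methoxy member would lie below the other, both barriers taken in electronic energy above the separated molecules at ωB97M-V/def2-TZVP//B3LYP-D3(BJ)/def2-SVP in the gas phase, came out 8.2 kcal/mol too large. In the calculation, the barrier in electronic energy above the separated molecules at ωB97M-V/def2-TZVP//B3LYP-D3(BJ)/def2-SVP in the gas phase of the methoxy member lies 6.2 kcal/mol above that of the bromo member. Beside it stands a second pair of values: the barrier in electronic energy above the separated molecules at B3LYP-D3(BJ)/def2-SVP in the gas phase for the methoxy member, 23.3 kcal/mol, is higher than that for the bromo member, 17.6 kcal/mol.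

Each transition state can now be taken bond by bond. Bond orders are Wiberg bond orders in the IAO basis and charges are IAO charges, at B3LYP-D3(BJ)/def2-SVP. The varied group stands next to C1. The bond to ask about next is C1-N2. The share of its change in bond order that C1-N2 has made at the transition state of the methoxy member, 44%, is smaller than that at the transition state of the bromo member, 50%. Turning to the other forming bond, the share of its change in bond order that C6-C9 has made at the transition state of the bromo member, 23%, is smaller than that at the transition state of the methoxy member, 38%. Within the bromo member, C1-N2 is further along than C6-C9 at the transition state of the bromo member. As for the place of each saddle point on its path, the transition state of the bromo member is early, and the transition state of the methoxy member is central.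

The reacting atoms carry charges that can be set side by side. At one end of the diene, the charge on C1 at the transition state of the bromo member, -0.17 e, is more positive than that at the transition state of the methoxy member, -0.24 e. At the other end, the charge on C6 at the transition state of the methoxy member, -0.30 e, is more positive than that at the transition state of the bromo member, -0.33 e. On the imine carbon, the charge on C9 at the transition state of the bromo member, 0.01 e, and that at the transition state of the methoxy member, -0.01 e, are about the same. The step ends in the drawn products, and the reaction energy in electronic energy between the separate, relaxed molecules of the two sides at ωB97M-V/def2-TZVP//B3LYP-D3(BJ)/def2-SVP in the gas phase for the bromo member, -34.1 kcal/mol, is lower than that for the methoxy member, -32.0 kcal/mol.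

The atom that remains is N2. The charge on N2 at the transition state of the bromo member, -0.19 e, is more positive than that at the transition state of the methoxy member, -0.25 e. Does the charge on N2 go along with the barrier in this pair? In this pair the lower barrier in electronic energy above the separated molecules at ωB97M-V/def2-TZVP//B3LYP-D3(BJ)/def2-SVP in the gas phase goes with the less negative charge on N2 at the transition state.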